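Notes to self, starting from the groups at the reacting atoms in the drawing `C[C:2]#[N+:8][N-:3]/[CH:7]=[N:1]/c1ccccc1F>>C[c:2]1[n:8][n:3][cH:7][n:1]1-c1ccccc1F`: C2 carries a methyl group, N1 carries an ortho-fluorophenyl group, and C7 carries one hydrogen. As drawn, from left to right, this step is a ring closure of an N-imidoyl nitrile imine to a 4H-1,2,4-triazole. The reactant is an open five-atom chain with C2 and N1 at its ends. C2 is triple-bonded to N8, which has the formal positive charge. N8 is singly bonded to N3, which has the formal negative charge. N3 is singly bonded to C7, and C7 is double-bonded to N1. The product is a single five-membered ring of three nitrogens and two carbons, with no formal charges anywhere. The one new bond is C2-N1, which joins the two ends of the chain. The drawing breaks no bond. C2-N8 is drawn triple in the reactant and double in the product. N3-C7 rises to a double bond, and C7-N1 drops to a single bond. In the product, N1 is bonded to C2, C7 and the ipso carbon of the aryl group, while C2 is bonded to N1, N8 and the methyl carbon. The two levels differ in how the energy is computed, not in the structures: the geometries are those of B3LYP-D3(BJ)/def2-SVP; all energies are electronic energies in the gas phase; by reaction energy is meant the difference between the reactant and the product, each at its lowest located minimum. For this step the calculation gives a reaction energy of -48.9 kcal/mol at B3LYP-D3(BJ)/def2-SVP and of -56.8 kcal/mol at ωB97M-V/def2-TZVP; the shift is -7.9 kcal/mol. For this class (65 counted steps), the shift has a median of -7.5 kcal/mol, eight of ten from -8.4 kcal/mol to -6.3 kcal/mol; this step is not among those counted; it lies inside that span. With a further step of this class in hand, the class's rule gives that step's reaction energy at ωB97M-V/def2-TZVP as the one at B3LYP-D3(BJ)/def2-SVP less 7.5 kcal/mol, usually to within 1.2 kcal/mol (how far that span reaches from its median); the margin tells how well the one level can stand in for the other in this class, not how accurate either is. This step by the rule: -48.9 kcal/mol less 7.5 kcal/mol comes to -56.4 kcal/mol, against -56.8 kcal/mol at ωB97M-V/def2-TZVP, 0.4 kcal/mol away, inside the margin; if the 7.5 kcal/mol is left out, the gap comes to 7.9 kcal/mol.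

How often such an estimate holds was counted on some computed cases of the class; for further cases it may hold less often.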